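`Fc1cccc([C@:6]23O[C@H:1]([CH:4]=[CH:2]2)[C:7](C(F)(F)F)=[C:5]3C(F)(F)F)c1>>Fc1cccc(-[c:6]2o[cH:1][c:7](C(F)(F)F)[c:5]2C(F)(F)F)c1.[CH:2]#[CH:4]`

`FC(F)[C@@:6]12O[C@@H:1]([CH:4]=[CH:2]1)[C:7](C(F)(F)F)=[C:5]2C(F)(F)F>>FC(F)[c:6]1o[cH:1][c:7](C(F)(F)F)[c:5]1C(F)(F)F.[CH:2]#[CH:4]`

Taken from left to right as drawn, the one reaction is a retro-Diels-Alder loss of an alkyne from a 7-oxanorbornadiene to a furan and so is the other.

One group separates the two reactions: C6 bears a 3-fluorophenyl group in the 3-fluorophenyl member and a difluoromethyl group in the difluoromethyl member. On the left-hand side of each stands a single bicyclic molecule. Its oxygen bridges C6 and C1, and these two bridgehead carbons are also linked by two carbon bridges: one through C2 and C4, joined by a double bond, and one through C5 and C7, joined by a double bond and each bearing a trifluoromethyl group. On the right-hand side stand two molecules: a furan, whose ring runs through the oxygen, C6, C5, C7 and C1, and the alkyne made up of C2 and C4.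

In both members C6-C2 and C1-C4 break, and no bond joins two atoms that were unbonded on the left-hand side. C6-C5 rises to a double bond, C7-C1 rises to a double bond, C4-C2 rises to a triple bond, and C5-C7 drops to a single bond.

The changed group stands on C6 on both sides. On the left-hand side this is an atom of the breaking bond C6-C2, and the breaking bond C1-C4 lies further off, across the oxygen. On the right-hand side C6 is the furan carbon bonded to the oxygen, to C5 and to the group.

For both members the reaction energy is taken between the separate, relaxed molecules of the two sides, right-hand side less left-hand side; the reaction energies compared are electronic ones, for the gas phase; two reaction energies within 1.0 kcal/mol of each other are too close to call; otherwise the more negative one is named as the lower; structures are not part of the comparison: reactants and products are those optimised at B3LYP-D3(BJ)/def2-SVP for both levels.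

At B3LYP-D3(BJ)/def2-SVP, 12.1 kcal/mol is computed as the reaction energy of the 3-fluorophenyl member, 18.1 kcal/mol as that of the difluoromethyl member; the 3-fluorophenyl member's reaction energy is the lower of the two, by 6.0 kcal/mol.

The 3-fluorophenyl member has a reaction energy of 14.6 kcal/mol at ωB97M-V/def2-TZVP, the difluoromethyl member one of 18.9 kcal/mol; the two differ by 4.3 kcal/mol, with the 3-fluorophenyl member the lower.

Subtracting the 3-fluorophenyl member's reaction energy from the difluoromethyl member's gives the energy of a formal exchange: the difluoromethyl member's reaction forwards, the 3-fluorophenyl member's backwards.

The step from B3LYP-D3(BJ)/def2-SVP to ωB97M-V/def2-TZVP changes the reaction energy of the 3-fluorophenyl member by +2.5 kcal/mol and that of the difluoromethyl member by +0.8 kcal/mol: the difference goes from +6.0 kcal/mol to +4.3 kcal/mol, a change of 1.7 kcal/mol.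

Within the class (202 counted pairs from 157 reactions), this change of level shifts a reaction energy by 1.8 kcal/mol and the difference within a pair by 0.4 kcal/mol, median sizes; in eight pairs out of ten the difference changes by at most 1.2 kcal/mol; a lower member can be named at B3LYP-D3(BJ)/def2-SVP in 108 pairs: at ωB97M-V/def2-TZVP the same member is lower in 98, the other in none, and the call is too close in 10; that count includes this pair.

Looking ahead to the next pair of this class, the difference at B3LYP-D3(BJ)/def2-SVP serves as the estimate at ωB97M-V/def2-TZVP, to within 1.2 kcal/mol eight times out of ten; of the 108 ranked pairs the ranking survives in 98; for a single reaction energy the median shift is 1.8 kcal/mol, two times the difference's 0.4 kcal/mol or more; the counts compare one setting with the other and give no verdict on either level.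

Carried over unchanged, this pair's difference would be off by 1.7 kcal/mol, outside the 1.2 kcal/mol allowed; and the 3-fluorophenyl member keeps the lower reaction energy from B3LYP-D3(BJ)/def2-SVP to ωB97M-V/def2-TZVP.

How often such an estimate holds was counted on some computed cases of the class; for further cases it may hold less often.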